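Which bonds have to be made and broken in `CN(C)C(=O)C(C)(C)[C@:6]1([Cl:4])[N:7]=[N:1]1>>CN(C)C(=O)C(C)(C)[C:6][Cl:4].[N:7]#[N:1]`? Two break, C6-N7 and C6-N1.

The step drawn here, read from left to right, is a loss of dinitrogen from a diazirine to a carbene.

What are you looking at on the left? The reactant holds a three-membered ring of one carbon and two nitrogens, with a double bond between the nitrogens. C6 is the ring carbon, and N7 and N1 are the ring nitrogens. Outside the ring, C6 carries Cl4 and a carbon bearing two methyl groups and the dimethylamide group. The carbonyl carbon of that group is bonded to the carbon with the two methyl groups, and the amide nitrogen carries two methyl groups of its own.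

And on the right? You find two separate molecules. One is the carbene `CN(C)C(=O)C(C)(C)[C:6][Cl:4]`, where C6, with four neighbours on the left, has two: Cl4 and that same carbon. The other is dinitrogen `[N:7]#[N:1]`, made of N7 and N1 alone.

Is any bond new on the product side? No two atoms that stood apart on the left are joined on the right. What you do find is N7-N1, drawn double in the ring and triple in dinitrogen.

A reaction energy is the difference between the separate, relaxed molecules of the two sides; the geometries come from B3LYP-D3(BJ)/def2-SVP and stay the same at both levels; the comparison is of electronic energies in the gas phase. This step's reaction energy reads 11.5 kcal/mol at B3LYP-D3(BJ)/def2-SVP and 6.2 kcal/mol at ωB97M-V/def2-TZVP; that is a shift of -5.3 kcal/mol. Among the 107 steps counted for this class, the shift has its median at -6.2 kcal/mol; -6.8 kcal/mol to -5.3 kcal/mol holds eight of ten; among those counted, this step lies at the upper end of that span. For a further step of this class, its reaction energy at B3LYP-D3(BJ)/def2-SVP less 6.2 kcal/mol stands for the one at ωB97M-V/def2-TZVP, give or take 0.9 kcal/mol (how far that span reaches from its median); the margin tells how well the one level can stand in for the other in this class, not how accurate either is. This step by the rule: 11.5 kcal/mol less 6.2 kcal/mol comes to 5.3 kcal/mol, where ωB97M-V/def2-TZVP gives 6.2 kcal/mol, 0.9 kcal/mol away, inside the margin.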